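`Br[C:9]([CH:5]=[CH2:4])=[CH2:1].COC(=O)[CH:2]=[O:7]>>COC(=O)[C@@H:2]1[CH2:1][C:9](Br)=[CH:5][CH2:4][O:7]1`

`Br[C:9]([CH:5]=[CH2:4])=[CH2:1].C1CC1[CH:2]=[O:7]>>Br[C:9]1=[CH:5][CH2:4][O:7][C@@H:2](C2CC2)[CH2:1]1`

The two reactions drawn here belong to one class: read from left to right, each is a hetero-Diels-Alder reaction of a diene with a heterodienophile.

Both the methoxycarbonyl member and the cyclopropyl member use the same diene: a chain of four carbons, C1, C9, C5 and C4, with double bonds at C1-C9 and C5-C4 and a bromine on C9. Its partner in each case is an aldehyde, with C2 double-bonded to O7 and carrying one hydrogen. Two bonds form in both reactions: C1-C2 joins one end of the diene to the aldehyde carbon, and C4-O7 joins the other end to the aldehyde oxygen. No bond breaks. C2-O7 drops to a single bond, C1-C9 drops to a single bond and C5-C4 drops to a single bond, while C9-C5 rises to a double bond. The one group that is changed stands on C2. In the methoxycarbonyl member it is a methoxycarbonyl group, an ester attached through its carbonyl carbon; in the cyclopropyl member it is a cyclopropyl group, a three-membered carbon ring attached through one ring carbon. Either way the group sits directly on an atom that gains a new bond, C1-C2. Each product is a six-membered ring of O7, C2, C1, C9, C5 and C4, with bromine still on C9, the double bond at C9-C5, and the changed group on C2, drawn as a stereocentre.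

The kind of energy and the medium stay the same throughout: electronic energy, in the gas phase; each structure is the one optimised at B3LYP-D3(BJ)/def2-SVP, whatever the level of its energy; two barriers that lie 1.0 kcal/mol or less apart count as too close to call; either member's barrier starts from the separated molecules. Each member's transition state is the exo one; the endo paths are not compared here.

For the methoxycarbonyl member the barrier at B3LYP-D3(BJ)/def2-SVP is 12.2 kcal/mol, for the cyclopropyl member it is 23.9 kcal/mol: the two lie 11.7 kcal/mol apart, and the methoxycarbonyl member has the lower barrier.

The methoxycarbonyl member comes to a barrier of 15.5 kcal/mol at B3LYP-D3(BJ)/def2-TZVP, the cyclopropyl member to one of 26.8 kcal/mol; the gap is 11.3 kcal/mol, and the lower barrier is the methoxycarbonyl member's.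

The change from B3LYP-D3(BJ)/def2-SVP to B3LYP-D3(BJ)/def2-TZVP moves the methoxycarbonyl member's barrier by +3.3 kcal/mol and the cyclopropyl member's by +2.9 kcal/mol; with its sign, as the cyclopropyl member's barrier less the methoxycarbonyl member's, the gap reads +11.7 kcal/mol and then +11.3 kcal/mol: a move of 0.4 kcal/mol.

With 509 pairs of 516 reactions of this class counted, by size, the median move is 3.8 kcal/mol for a barrier and 0.3 kcal/mol for a gap, and eight gaps of ten move by 0.9 kcal/mol or less; counted over the 357 pairs whose gap is called at B3LYP-D3(BJ)/def2-SVP: the same order at B3LYP-D3(BJ)/def2-TZVP in 334, the other order in 1, too close to call in 22; this pair is one of those counted.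

Where a further pair of the class comes in, what the gap is at B3LYP-D3(BJ)/def2-SVP serves as the estimate at B3LYP-D3(BJ)/def2-TZVP, and eight of ten stay within 0.9 kcal/mol of that; a single barrier is another matter: its median move, 3.8 kcal/mol, is at least twice the gap's, 0.3 kcal/mol; none of these numbers says how accurate either level is.

With 0.4 kcal/mol, the move of this pair's gap lies within the allowance of 0.9 kcal/mol; and the order stands: the lower barrier is the methoxycarbonyl member's at B3LYP-D3(BJ)/def2-SVP and at B3LYP-D3(BJ)/def2-TZVP.

How often such an estimate holds was counted on some computed cases of the class; for further cases it may hold less often.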